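In `C[C:1]1=[C:5](C)[C:6](C)(N)[C:9]1(C)O>>C[C:1](/[C:5](C)=[C:6](\C)N)=[C:9](\C)O` the bonds to be made and broken lie among four carbons: C9-C6 has to go, while C9-C1, C1-C5 and C6-C5 each change their order. Steps of two public data sets, computed anew, with the same pattern of forming, breaking and order-changing bonds between the same elements make up its class. The starting material is a neutral cyclobutene with no hydrogen on any ring carbon. Its four-membered ring runs from C1 to C5 to C6 to C9 and closes back on C1. The ring double bond lies between C1 and C5, and each of these two carbons carries one methyl group. C6 and C9 are the two saturated ring carbons, and they are bonded to each other. C6 carries a methyl group and an amino group. C9 carries a methyl group and a hydroxyl group. The step touches the carbon skeleton alone: the nitrogen and the oxygen stay single-bonded to C6 and C9, the four methyl groups stay on their carbons, and no hydrogen changes place. C9-C6 breaks, and that is the one bond lost; no bond forms between atoms that were apart. C9-C1 rises to a double bond, C1-C5 drops to a single bond, and C6-C5 rises to a double bond. The product is a neutral open-chain diene, its two double bonds joined through C1-C5. C9 now stands at one end of the chain as a double-bonded carbon bearing methyl and hydroxyl, an enol carbon, and C6 stands at the other end, bearing methyl and amino, an enamine carbon; C1 and C5 are the inner carbons, with one methyl each. Gas phase, electronic energies, barriers from the minimum at the reactant end of the path; the geometries come from B3LYP-D3(BJ)/def2-SVP. At M06-2X/def2-TZVP this step's barrier is 37.3 kcal/mol, at ωB97M-V/def2-TZVP 38.4 kcal/mol: a move by +1.1 kcal/mol. Among the 40 steps of its class computed alike the median move is +0.7 kcal/mol; between 0.0 kcal/mol and +1.0 kcal/mol lie eight of ten: this step lies over the upper end of that span. A next step of this class computed alike: its barrier at M06-2X/def2-TZVP plus the class's median, give or take 0.7 kcal/mol, is what to expect at ωB97M-V/def2-TZVP: it held in eight of ten or more of these steps. For this step the sum is 38.0 kcal/mol and the barrier at ωB97M-V/def2-TZVP 38.4 kcal/mol: 0.4 kcal/mol apart, within the allowance; the allowance is the longer of the span's two sides, so a step beyond the span's nearer end can still lie within the allowance; with nothing added the two barriers lie 1.1 kcal/mol apart; this step is itself among the 40 steps counted.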